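I start with what is drawn. The diene is `CO[C:7]1=[CH:1]C[CH:8]=[CH:6]1`, a ring of five carbons. The methoxy group sits on C7. C7 has a double bond to C1 and a single bond to C6, and C6 has a double bond to C8. So the diene runs C1, C7, C6, C8, with the methoxy group on an inner carbon right next to the end at C1. The two ends, C1 and C8, are linked through the one methylene carbon of the ring. The other molecule is `N#C/[CH:2]=[CH:4]\C#N`. Its double bond joins C2 and C4. Each of these carbons bears one cyano group, and the two cyano groups stand cis as drawn.

Now I commit to the bonds. Two bonds must form: C1-C2 and C8-C4. C7-C6 rises to a double bond. C1-C7 drops to a single bond, C6-C8 drops to a single bond and C2-C4 drops to a single bond. At the transition state the reacting atoms form a ring of six.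

So where is the fork? Both paths make the same bonds. They go by two names, endo and exo. The reaction on the endo path is `CO[C:7]1=[CH:1]C[CH:8]=[CH:6]1.N#C/[CH:2]=[CH:4]\C#N>>CO[C:7]1=[CH:6][C@@H:8]2C[C@H:1]1[C@H:2](C#N)[C@@H:4]2C#N`, with the product `CO[C:7]1=[CH:6][C@@H:8]2C[C@H:1]1[C@H:2](C#N)[C@@H:4]2C#N`. The exo path ends at `CO[C:7]1=[CH:6][C@@H:8]2C[C@H:1]1[C@@H:2](C#N)[C@H:4]2C#N`. The two products differ only in configuration at C2 and C4.

What would one expect from the structures alone? The forecaster reasoned that only the endo arrangement would give contact between the cyano carbons and the inner carbons of the diene. It thought that this contact would stabilise the transition state. The forecaster judged that the slender cyano groups would pay little for the endo position. It reasoned that the small methylene bridge would offer the exo side little relief. The forecaster argued, mistakenly, that the gas phase would show the endo preference at its fullest; in fact polar solvents generally strengthen that preference. The forecaster expected that the endo path would have the lower barrier.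

Unless something else is named, an energy here is an electronic energy at ωB97M-V/def2-TZVP on geometries from B3LYP-D3(BJ)/def2-SVP in the gas phase, and a barrier is counted from the separated molecules. The blind forecast that the endo path would have the lower barrier does not hold: the barrier in electronic energy above the separated molecules at ωB97M-V/def2-TZVP//B3LYP-D3(BJ)/def2-SVP in the gas phase on the exo path, 10.2 kcal/mol, and that on the endo path, 9.2 kcal/mol, are about the same.

How far apart are the two barriers? The barrier in electronic energy above the separated molecules at ωB97M-V/def2-TZVP//B3LYP-D3(BJ)/def2-SVP in the gas phase of the endo path and that of the exo path lie 1.0 kcal/mol apart, which counts as about the same. I stop there on the verdict: the endo path and the exo path lie too close to name a winner.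

I turn to the two products. The reaction energy in electronic energy between the separate, relaxed molecules of the two sides at ωB97M-V/def2-TZVP//B3LYP-D3(BJ)/def2-SVP in the gas phase on the exo path, -33.8 kcal/mol, and that on the endo path, -34.6 kcal/mol, are about the same.

Now the transition states themselves, where bonds and charges come in. Charges are IAO charges and bond orders are Wiberg bond orders in the IAO basis, at B3LYP-D3(BJ)/def2-SVP. The two paths are about the same in the mean share of their change in bond order that the two forming bonds have made, the charge on C8, the charge on C2 and the charge on C4, all at the transition state.

I take each path on its own next. The exo transition state shows a synchronicity of 0.92 at the exo transition state. The endo transition state shows a synchronicity of 0.87 at the endo transition state.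

One charge remains, the one on C1, the diene end beside C7. The charge on C1 at the exo transition state, -0.16 e, is more negative than that at the endo transition state, -0.13 e.

How do the two barriers look on the geometry's own footing? The barrier in electronic energy above the separated molecules at B3LYP-D3(BJ)/def2-SVP in the gas phase on the exo path, 5.4 kcal/mol, is higher than that on the endo path, 3.9 kcal/mol.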